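Start with what the drawing of `[H]/[N:2]=[C:7](/[CH:1]=[CH:3]/C)[N:5](N)N` can vouch for. C7 carries three neighbours: the imine nitrogen N2 with its hydrogen, the propenyl chain through C1, and N5, which bears two amino groups of its own. C1 is doubly bonded to C3, and C3 carries the methyl group. Now compare the drawing of `C[CH:3]([CH:1]=[C:7]=[NH:2])[N:5](N)N`: N5, still with both amino groups, stands on C3, and C7 lies between two double bonds, one to C1 and one to N2. What must change to get there? The N5-C3 bond forms and the N5-C7 bond breaks. C1-C3 drops to a single bond, and C7-C1 rises to a double bond. At the saddle point, C7, C1, C3 and N5 form a ring of four atoms, and N2 stands outside it.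

That saddle point and the minima on both sides were optimised at B3LYP-D3(BJ)/def2-SVP, and every other level here is a single point on those geometries. So what has to be known? How high is the barrier of this step? Can anyone quote that height without naming a level? How far does the number differ from one level to the next?

Energies are given in electronic energy at B3LYP-D3(BJ)/def2-SVP in the gas phase, unless something else is named, and a barrier is counted from the minimum at the reactant end of the path. The differences come before the heights, and the first question is what the dispersion-free counterpart of the geometry's level does. Going from B3LYP-D3(BJ)/def2-SVP to B3LYP/def2-SVP//B3LYP-D3(BJ)/def2-SVP, in electronic energy in the gas phase, raises the barrier, counted from the minimum at the reactant end of the path, by 1.3 kcal/mol. And what of a level with another functional and another basis set? Going from B3LYP-D3(BJ)/def2-SVP to ωB97M-V/def2-TZVP//B3LYP-D3(BJ)/def2-SVP, in electronic energy in the gas phase, moves the barrier, counted from the minimum at the reactant end of the path, by 0.2 kcal/mol, which counts as about the same.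

A shift gives a difference between two levels. The height itself is the next thing to ask for. The starting figure is a 53.0 kcal/mol barrier in electronic energy above the minimum at the reactant end of the path at B3LYP-D3(BJ)/def2-SVP in the gas phase. The calculation then has a 54.3 kcal/mol barrier in electronic energy above the minimum at the reactant end of the path at B3LYP/def2-SVP//B3LYP-D3(BJ)/def2-SVP in the gas phase. Next comes a 54.1 kcal/mol barrier in electronic energy above the minimum at the reactant end of the path at M06-2X/def2-TZVP//B3LYP-D3(BJ)/def2-SVP in the gas phase. The fourth figure is a 53.2 kcal/mol barrier in electronic energy above the minimum at the reactant end of the path at ωB97M-V/def2-TZVP//B3LYP-D3(BJ)/def2-SVP in the gas phase.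

One question remains for a careful reader: what separates the two ends of the path, `[H]/N=C(/C=C/C)N(N)N` and `CC(C=C=N)N(N)N`, at each of these levels? The first answer is a 14.8 kcal/mol reaction energy in electronic energy between the minima at the two ends of the path at B3LYP-D3(BJ)/def2-SVP in the gas phase. The second entry is a 14.8 kcal/mol reaction energy in electronic energy between the minima at the two ends of the path at B3LYP/def2-SVP//B3LYP-D3(BJ)/def2-SVP in the gas phase. Next stands an 11.2 kcal/mol reaction energy in electronic energy between the minima at the two ends of the path at M06-2X/def2-TZVP//B3LYP-D3(BJ)/def2-SVP in the gas phase. The fourth entry is an 11.8 kcal/mol reaction energy in electronic energy between the minima at the two ends of the path at ωB97M-V/def2-TZVP//B3LYP-D3(BJ)/def2-SVP in the gas phase.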